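Two bonds have to be made in `CCC[C:6]#[N+:1][S-:9].C[C:2]#[C:7]C=O>>CCC[c:6]1[n:1][s:9][c:2](C)[c:7]1C=O`, C6-C7 and S9-C2, and none has to be broken. The step drawn here, read from left to right, is a 1,3-dipolar cycloaddition of a nitrile sulfide to an alkyne.

The nitrile sulfide `CCC[C:6]#[N+:1][S-:9]` is an open chain of C6, N1 and S9. C6 carries a propyl group and is triple-bonded to N1, N1 bears the formal positive charge, and S9, singly bonded to N1, bears the formal negative charge. The alkyne `C[C:2]#[C:7]C=O` is an aldehyde, with its triple bond between C2 and C7: C2 carries a methyl group and C7 carries the aldehyde group. The pairing of the ends is fixed by the drawing: C6, the propyl-bearing carbon, bonds to C7, the aldehyde-bearing carbon, while S9 bonds to C2, the methyl-bearing carbon. In the product `CCC[c:6]1[n:1][s:9][c:2](C)[c:7]1C=O`, C6, N1, S9, C2 and C7 make up a ring of five atoms with no formal charge on it. Drawn with localised bonds, that ring has C6-N1 as a double bond in place of the triple bond, and C7-C2 as a double bond in place of the other triple bond.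

Every barrier is taken from the separated molecules; barriers are told in electronic energy, at B3LYP-D3(BJ)/def2-SVP; a solvent model enters by single points alone, on the geometries optimised in the gas phase. The barrier of this step is 2.2 kcal/mol in the gas phase, 4.8 kcal/mol in a conductor-like polarizable continuum model of toluene; that makes a shift of +2.6 kcal/mol. Across the 413 steps counted in this class, the shift of the barrier has +1.3 kcal/mol as its median and +1.0 kcal/mol to +2.0 kcal/mol as the span of eight in ten; this step, itself counted, lies above that span. Where a further step of this class comes in, add 1.3 kcal/mol to its barrier in the gas phase to estimate the one in the conductor-like model of toluene, the margin being 0.7 kcal/mol, the span's greatest distance from the median; the margin speaks of the shift alone and leaves open whether the continuum model is right; with 0.7 kcal/mol of margin on 1.3 kcal/mol, eight cases of ten share the sign of the shift, while its size runs from +1.0 kcal/mol to +2.0 kcal/mol. Worked through for this step, 2.2 kcal/mol plus 1.3 kcal/mol equals 3.5 kcal/mol; computed in the conductor-like model of toluene, the barrier is 4.8 kcal/mol, a distance of 1.3 kcal/mol, outside the margin; the barrier in the gas phase, left as it is, lies 2.6 kcal/mol from the value computed in the conductor-like model of toluene.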